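Student: When somebody quotes "the barrier" for this reaction, which number do they mean?

Tutor: Several numbers can carry that name, so let us begin with the drawing: `[CH:9]#[N+:1][S-:2].C/[CH:4]=[N:6]/c1ccc([N+](=O)[O-])cc1>>C[C@H:4]1[CH:9]=[N:1][S:2][N:6]1c1ccc([N+](=O)[O-])cc1`. C9 carries one hydrogen and is bonded to N1. N1 holds the positive formal charge, and S2, bonded to it, holds the negative one. In the second partner, C4 carries a methyl group and a hydrogen, and N6, its neighbour, carries a nitrophenyl ring. Reading across, the new bonds are C9-C4 and S2-N6. C4-N6 drops to a single bond. C9-N1 is drawn triple on the left and double on the right. The product is a five-membered ring.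

As drawn, from left to right, this step is a 1,3-dipolar cycloaddition of a nitrile sulfide to an imine. This way round is one of two ways in which these two partners could add; calculation alone does not settle which way such partners take in an experiment.

One saddle point stands behind every number that comes. How high is it? What happens to that height when the kind of energy changes, and what happens when the level of theory changes while the structures stay put?

We need a convention to begin with: energies are given in electronic energy at ωB97M-V/def2-TZVP//B3LYP-D3(BJ)/def2-SVP in the gas phase and a barrier is counted from the separated molecules, unless something else is named. On that footing the step has a 16.2 kcal/mol barrier at ωB97M-V/def2-TZVP//B3LYP-D3(BJ)/def2-SVP in the gas phase, in electronic energy, above the separated molecules.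

Now walk through the kinds of energy. Next comes a 17.7 kcal/mol barrier at ωB97M-V/def2-TZVP//B3LYP-D3(BJ)/def2-SVP in the gas phase, in electronic energy with zero-point energy, above the separated molecules. Enthalpy brings a 16.8 kcal/mol barrier at ωB97M-V/def2-TZVP//B3LYP-D3(BJ)/def2-SVP in the gas phase, in enthalpy, above the separated molecules.

Then we reach the free energy of activation. It is the gap between the saddle point and the starting molecules at a chosen temperature and standard state, and it is the quantity that enters a rate expression. The harmonic treatment gives a 28.8 kcal/mol barrier at ωB97M-V/def2-TZVP//B3LYP-D3(BJ)/def2-SVP in the gas phase, in free energy (harmonic, 1 atm), above the separated molecules. Treating the low modes after Grimme gives a 29.5 kcal/mol barrier at ωB97M-V/def2-TZVP//B3LYP-D3(BJ)/def2-SVP in the gas phase, in free energy (low modes after Grimme, 1 atm), above the separated molecules. The standard state is the next thing to vary, and the harmonic treatment then gives a 26.9 kcal/mol barrier at ωB97M-V/def2-TZVP//B3LYP-D3(BJ)/def2-SVP in the gas phase, in free energy (harmonic, 1 M), above the separated molecules. The low-mode treatment, on that same standard state, gives a 27.6 kcal/mol barrier at ωB97M-V/def2-TZVP//B3LYP-D3(BJ)/def2-SVP in the gas phase, in free energy (low modes after Grimme, 1 M), above the separated molecules.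

Now go back to electronic energy and vary the level of theory alone. Keeping the structures of the saddle point and of the minima on both sides as B3LYP-D3(BJ)/def2-SVP gave them, the barrier in electronic energy above the separated molecules in the gas phase is 9.4 kcal/mol at B3LYP-D3(BJ)/def2-SVP, 9.4 kcal/mol at B3LYP-D3(BJ)/6-31G(d), 12.1 kcal/mol at B3LYP-D3(BJ)/def2-TZVP, 10.7 kcal/mol at PBE0-D3(BJ)/def2-TZVP and 16.2 kcal/mol at ωB97M-V/def2-TZVP.

Each of these can also be set beside the level that produced the geometry. For the first of them, from B3LYP-D3(BJ)/def2-SVP to B3LYP-D3(BJ)/6-31G(d)//B3LYP-D3(BJ)/def2-SVP the barrier, counted from the separated molecules, moves by 0.0 kcal/mol: the two values count as about the same; both barriers are in electronic energy in the gas phase. Next in the row, with B3LYP-D3(BJ)/def2-SVP as the reference, B3LYP-D3(BJ)/def2-TZVP//B3LYP-D3(BJ)/def2-SVP gives a barrier, counted from the separated molecules, that is 2.7 kcal/mol higher, in electronic energy in the gas phase. Last in the row, with B3LYP-D3(BJ)/def2-SVP as the reference, PBE0-D3(BJ)/def2-TZVP//B3LYP-D3(BJ)/def2-SVP gives a barrier, counted from the separated molecules, that is 1.3 kcal/mol higher, in electronic energy in the gas phase.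

Where does the step lead, once the ring has closed? The path shows a -19.5 kcal/mol reaction energy at B3LYP-D3(BJ)/def2-SVP in the gas phase, in electronic energy, between the minima at the two ends of the path. The step has a -28.1 kcal/mol reaction energy at ωB97M-V/def2-TZVP//B3LYP-D3(BJ)/def2-SVP in the gas phase, in electronic energy, between the minima at the two ends of the path.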